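Start with what you can read off the drawing: which groups sit on the atoms that react? Take the step as drawn, `O=[c:9]1[o:8][c:1](-c2cccc(-c3ccccc3F)c2)[n:4][s:7]1>>O=[C:9]=[O:8].Fc1ccccc1-c1cccc([C:1]#[N+:4][S-:7])c1`. The step drawn here, read from left to right, is a loss of carbon dioxide from a 1,3,4-oxathiazol-2-one to a nitrile sulfide.

The ring on the left has five atoms, and you will find no formal charge anywhere in that molecule. What sits on the ring? C9 carries a carbonyl oxygen. C1 carries a phenyl ring, and that phenyl ring bears a second aryl group, a fluorophenyl, in the meta position to C1. The fluorine of that outer ring stands ortho to the link between the two rings. N4 and S7 carry no substituent at all.

Now go across the arrow. Which bonds are gone? Two bonds of the ring break: C1-O8 and S7-C9. Which bonds are new? You will look in vain for a pair of atoms that is apart on the left and joined on the right, so the new bonding lies in bonds that are already there. C9-O8 rises to a double bond. With the carbonyl oxygen on C9, this makes the first product, carbon dioxide, which holds C9, O8 and that oxygen. What is the second product? It is the open-chain nitrile sulfide, and the ring is gone. C1-N4 rises to a triple bond. Look at the formal charges there: N4 now bears a positive one, and S7, at the end of the chain, bears a negative one.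

Energies, geometries and harmonic frequencies alike come from B3LYP-D3(BJ)/def2-SVP, gas phase; in this class one molecule becomes two; both reaction energies are taken between the separate, relaxed molecules of the two sides, the reactant side's energy being taken off the product side's; free energies are for ideal gases at 298.15 K, each species at 1 atm. This step's reaction energy is 14.8 kcal/mol in electronic energy and 0.7 kcal/mol in free energy: a correction of -14.1 kcal/mol. The entropy term alone comes to -12.7 kcal/mol: two molecules move and turn freely where one did, and what was vibration is now free motion; zero-point energy and thermal enthalpy make up the other -1.4 kcal/mol of the correction. Class aside, over 8,144 computed steps in which one molecule becomes two, none larger than 24 non-hydrogen atoms, the corrections have their median at -15.1 kcal/mol; -17.1 kcal/mol to -13.3 kcal/mol holds four in five; so a step of no known class is estimated by its electronic reaction energy less 15.1 kcal/mol, with 2.0 kcal/mol as the margin. That margin comes from the steps counted, most of which lose a small molecule, and does not hold for every class: many steps that split a molecule take off about 18 kcal/mol. Set apart as this class, 261 counted steps show a median correction of -14.0 kcal/mol, with -14.4 kcal/mol to -13.8 kcal/mol for four in five; this step's own correction lies inside that range. The reaction energy in free energy of a further step of this class is estimated by its electronic reaction energy less 14.0 kcal/mol, the margin being 0.4 kcal/mol, as far as that range reaches from the median; neither margin says how accurate a reaction energy is at this level: each measures the spread of the correction. On this step the coarser rule gives -0.3 kcal/mol against 0.7 kcal/mol computed: 1.0 kcal/mol apart, inside the coarser rule's margin of 2.0 kcal/mol. By the class's rule the estimate is 14.8 kcal/mol less 14.0 kcal/mol, or 0.8 kcal/mol: a gap of 0.1 kcal/mol to the computed 0.7 kcal/mol, inside that rule's margin of 0.4 kcal/mol; here the class's rule comes nearer.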